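Notes to self on `C[C:8]1(O)[CH2:2][CH2:1]1.N=[C:7]=[O:9]>>[H]/N=[CH:7]/[O:9][C:8](C)(O)[CH:2]=[CH2:1]`. The forecaster's first thought was that many bonds would have to reorganise at once. The forecaster reasoned that moving a hydrogen from an unactivated ring carbon onto a cumulene carbon should be intrinsically difficult. It reasoned that breaking a carbon-carbon sigma bond in the same event would add further cost. Opening of the small ring was expected to help somewhat. The forecaster judged that forced multi-bond steps of this kind should have very high barriers, and it guessed its value for the barrier on those grounds. For the geometry, the forecaster pictured H2 as roughly equally shared between its two carbons, and it expected C2-H2 to be stretched accordingly. The forecaster thought that the hydroxyl and methyl groups on C8 could stabilise positive charge there, so it expected O9 to sit at a long distance from C8. With the hydrogen shared, the ring bond substantially broken and the carbon-oxygen contact long, the forecaster concluded that the transition state would be central.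

What the drawings say, for my own orientation. The reactants are `C[C:8]1(O)[CH2:2][CH2:1]1` and `N=[C:7]=[O:9]`, and the product is the one molecule `[H]/N=[CH:7]/[O:9][C:8](C)(O)[CH:2]=[CH2:1]`. C7-H2 forms and C8-O9 forms. C2-H2 breaks and C8-C1 breaks. C2-C1 rises to a double bond. C7-O9 drops to a single bond. The reacting atoms make a ring of six atoms at the transition state.

The RGD1 data set reports no path followed from this saddle point at a DFT level; it assigned the saddle point to this reaction with a trained classifier. The saddle point and the energies are the set's: electronic energies at B3LYP-D3/TZVP in the gas phase, each side as the set optimised it, each molecule on its own. Ours, at B3LYP-D3(BJ)/def2-SVP on the set's geometries, are the bond orders (Wiberg, IAO basis) and the IAO charges.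

Hydrogen transfer to begin with. The optimised saddle point has C2-H2 measuring 1.34 Å at the transition state, with a C2-H2 bond order of 0.50. The forecast of 1.40 Å for C2-H2 is 0.06 Å longer than the calculated value and counts as a hit. On the receiving side the structure shows C7-H2 measuring 1.43 Å and a C7-H2 bond order of 0.38.

Next, what happens at C8. The oxygen contact comes out as C8-O9 measuring 2.27 Å. On that distance: the forecast of 2.20 Å for C8-O9 is 0.07 Å shorter than the calculated value and counts as a hit. The ring bond on the same carbon appears as C8-C1 measuring 2.29 Å, and at the transition state, C8-C1 is further along than C8-O9.

How far has each bond come? In shares of bond-order change, C8-C1 stands at 69% of its change in bond order at the transition state, and C8-O9 stands at 20% of its change in bond order. For the two bonds to hydrogen, C2-H2 stands at 48% of its change in bond order, and C7-H2 stands at 42% of its change in bond order. On average the four forming and breaking bonds stand at 45% of their change in bond order. As for the look of the saddle point, the blind forecast that the transition state would be central holds: this is a central transition state.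

Energies to finish. The step comes with a -4.5 kcal/mol reaction energy. The way back has a 71.8 kcal/mol reverse barrier above the product. In the forward direction the calculation finds a barrier of 67.3 kcal/mol above the separate reactants. Set against this number, the blind forecast of 85.0 kcal/mol for the barrier lies 17.7 kcal/mol over the calculated value.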